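The question is how high the barrier of the step `CC[CH2:5]\[CH:4]=[CH:8]/[CH:1]=[CH:3]\C=C\F>>CC/[CH:5]=[CH:4]/[CH:8]=[CH:1]\[CH2:3]/C=C/F` is, and what the figure becomes at other levels of theory. As drawn, C5 carries the ethyl group and the migrating hydrogen H5, while C3 carries the fluorovinyl group. Between them stand C4, C8 and C1, in the chain C5-C4-C8-C1-C3. The reactant has its double bonds at C4-C8 and C1-C3. As drawn, from left to right, this step is a [1,5]-sigmatropic hydrogen shift. The H5-C5 bond breaks and the H5-C3 bond forms; in the same step C5-C4 and C8-C1 each rise to a double bond, and C4-C8 and C1-C3 each drop to a single bond.

From the structures one would expect a demanding step, since the hydrogen would have to be partly detached from a saturated carbon. The forecaster reasoned that the ethyl group would make C5 slightly more willing to give up hydrogen. It reasoned that the fluorovinyl group would extend the delocalisation of the transition state and lower it. The forecaster expected a barrier a little below that of the unsubstituted parent. The forecaster argued that the saturated C3 of the product would cut one conjugative link and cost energy. The trans arrangement of the new C5-C4 double bond should offset that cost only in part. The step should therefore be uphill.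

What follows is electronic energy at ωB97M-V/def2-TZVP on geometries from B3LYP-D3(BJ)/def2-SVP in the gas phase wherever nothing else is named, with each barrier counted from the reactant at its lowest located minimum. The calculation gives a 42.6 kcal/mol barrier in electronic energy above the reactant at its lowest located minimum at ωB97M-V/def2-TZVP//B3LYP-D3(BJ)/def2-SVP in the gas phase for this step. The blind forecast of 33.0 kcal/mol for the barrier in electronic energy above the reactant at its lowest located minimum at ωB97M-V/def2-TZVP//B3LYP-D3(BJ)/def2-SVP in the gas phase came out 9.6 kcal/mol too low.

The same geometries can be taken to other levels. Keeping the structures of the saddle point and of the minima on both sides as B3LYP-D3(BJ)/def2-SVP gave them, the barrier in electronic energy above the reactant at its lowest located minimum in the gas phase is 40.8 kcal/mol at B3LYP-D3(BJ)/def2-SVP, 41.7 kcal/mol at B3LYP-D3(BJ)/6-31G(d), 43.3 kcal/mol at M06-2X/def2-TZVP and 42.6 kcal/mol at ωB97M-V/def2-TZVP. Each can be held against the geometry's own level. In electronic energy in the gas phase, the change from B3LYP-D3(BJ)/def2-SVP to B3LYP-D3(BJ)/6-31G(d)//B3LYP-D3(BJ)/def2-SVP moves the barrier, counted from the reactant at its lowest located minimum, by 0.9 kcal/mol, which counts as about the same. Next, in electronic energy in the gas phase, the change from B3LYP-D3(BJ)/def2-SVP to M06-2X/def2-TZVP//B3LYP-D3(BJ)/def2-SVP raises the barrier, counted from the reactant at its lowest located minimum, by 2.5 kcal/mol.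

Now for where the step leads. The path ends with a reaction energy in electronic energy between the minima at the two ends of the path at ωB97M-V/def2-TZVP//B3LYP-D3(BJ)/def2-SVP in the gas phase that comes to -0.8 kcal/mol. The calculation also reports a reaction energy in electronic energy between the minima at the two ends of the path at B3LYP-D3(BJ)/def2-SVP in the gas phase that comes to 1.0 kcal/mol. The two sides show a reaction energy in electronic energy between the separate, relaxed molecules of the two sides at ωB97M-V/def2-TZVP//B3LYP-D3(BJ)/def2-SVP in the gas phase that comes to 2.8 kcal/mol. On that last quantity, the blind forecast of 3.0 kcal/mol for the reaction energy in electronic energy between the separate, relaxed molecules of the two sides at ωB97M-V/def2-TZVP//B3LYP-D3(BJ)/def2-SVP in the gas phase came out 0.2 kcal/mol too high, which counts as a hit.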